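`N[S:5](=O)(=O)[N:3]1[CH2:1][CH2:2][N:6]([CH:8]2CN(CC[C@]3(c4ccc(Cl)c(Cl)c4)CCC(=O)N(CC4CC4)C3)C2)[CH2:4][CH2:7]1`

We start at the far end of the drawing, at the cyclopropane ring. A methylene group ties it to the nitrogen of a lactam, a piperidinone ring. One methylene along from that nitrogen we reach a quaternary stereocentre, which carries a dichlorophenyl ring and an ethylene chain. The chain runs to the nitrogen of an azetidine, and across that ring we arrive at C8, a methine carbon bonded to N6. Here the moving part begins. From N6 we go through C2 and C1 to N3, then back through C7 and C4 to N6, closing the piperazine. On N3 sits S5, the sulfur of a sulfamide, with its oxo groups and its amino group, and there the molecule ends.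

No bond forms or breaks: this is a piperazine ring leaving its chair.

The drawing leaves several things open, and we put them on the board. Where do S5 and C8 stand at the start? What shape does the ring reach? Does either nitrogen go planar along the way? Does the puckering grow? How high is the pass, and how far above the start does the final form lie?

We take the ring substituents first. In the chair, S5 on N3 is equatorial and C8 on N6 is equatorial. The ring starts as a chair and ends as a twist-boat.

Now we look at the nitrogens. The angle sum at N3 is about 345° in the chair, 344° at the transition state and about 345° in the twist-boat. At the transition state the angle sum at N6 comes to 346°; it is about 335° in the chair and about 340° in the twist-boat.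

Then we take the whole ring, C4-C7-N3-C1-C2-N6. The ring's puckering amplitude goes from 0.59 Å in the chair to 0.58 Å at the transition state and to 0.76 Å in the twist-boat.

Now we turn to the energies. The medium is the gas phase, the energy electronic, the zero the starting minimum. No DFT was run here: OrbMol v2 is a neural network potential fitted to ωB97M-V/def2-TZVPD data; only one starting conformer was followed. We write a barrier of 12.0 kcal/mol on the board, with 6.2 kcal/mol for the reverse step beside it. Counted from the start, the final form is 5.8 kcal/mol higher. Other ways out of this chair, and the other chair, were not computed.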